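A: The forecaster saw the structures and the bonds that change, and it saw no number of the calculation. The step as drawn is `Cc1nc(NC(=O)N2CCN(C([C@H]3CN(CC[N:9]3CCC[CH2:6][Br:4])C(C)(C)C)=O)CC2)sc1OC>>C1[N+:9]2(CCN(C(C)(C)C)C[C@@H]2C(N2CCN(C(=O)Nc3nc(c(s3)OC)C)CC2)=O)[CH2:6]CC1.[Br-:4]`.

B: What does the drawing itself show?

A: The reaction is a cyclisation in which an amine expels bromide from its own chain.

B: Which atoms take part?

A: N9 is a ring nitrogen, and its side chain of four carbons carries Br4 on the terminal carbon C6. N9-C6 forms and C6-Br4 breaks. In the product N9 carries a positive charge, and bromide stands apart as an anion.

B: How did the forecaster weigh the barrier?

A: The forecaster reasoned that a neutral molecule gives an ammonium and bromide pair here. It thought the separating charges would have only their mutual attraction to hold them in the gas phase, so the transition state should be costly and fairly late. It judged that N9 should be a fairly good nucleophile, and it expected the carboxamide group on the neighbouring ring carbon to weaken that donor ability slightly. The forecaster concluded that the ring closure and the good leaving group should offset part of the cost.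

B: And the two bonds?

A: The forecaster expected C6-Br4 to be stretched well beyond its normal length. It expected N9-C6 to be fairly advanced at such a late transition state.

B: So to the calculation. What stands behind its numbers?

A: Behind both energies and geometries stands OrbMol v2, a neural network potential. Barriers start from the reactant-side minimum, as gas-phase electronic energy.

B: How high is the climb?

A: For this ring closure the calculation finds a barrier that comes to 22.0 kcal/mol. The blind guess of 24.0 kcal/mol for the barrier proved 2.0 kcal/mol too high. The path began from one starting conformer.

B: And the reaction energy?

A: This step carries a reaction energy of -10.8 kcal/mol between the minima at either end, with the products together as an ion pair.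

B: Now the geometry. What about the bromine side?

A: For C6-Br4 the optimised structures have a C6-Br4 separation of 1.96 Å at the path's start and a C6-Br4 distance of 2.54 Å in the transition state. The forecast of 2.55 Å for C6-Br4 lay 0.01 Å too long. GFN2-xTB yielded the bond orders, of Wiberg's kind. That bond shows a bond order of 0.51 for C6-Br4 at the saddle point.

B: And the nitrogen side?

A: The partner bond shows a bond order of 0.35 for N9-C6. Its geometry gives an N9-C6 length of 1.54 Å at the path's end and an N9-C6 distance of 2.02 Å in the transition state. The guess of 2.08 Å for N9-C6 turned out 0.06 Å too long. The potential imitates ωB97M-V/def2-TZVPD.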